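`C/[CH:5]=[N+:9](/C)[O-:2].O=C1OC[CH:8]=[CH:1]1>>C[C@H:5]1[N:9](C)[O:2][C@@H:8]2COC(=O)[C@H:1]12`

`CC(=O)/[CH:5]=[N+:9](/C)[O-:2].O=C1OC[CH:8]=[CH:1]1>>CC(=O)[C@H:5]1[N:9](C)[O:2][C@@H:8]2COC(=O)[C@H:1]12`

As drawn, from left to right, either reaction is a 1,3-dipolar cycloaddition of a nitrone to an alkene.

One change separates the two: the methyl member has a methyl group on C5 of the nitrone, and the acetyl member has an acetyl group there, attached through its carbonyl carbon. C5 is itself a reacting atom, so the changed group sits directly on an atom that gains a bond. Everything else is shared. In both nitrones, C5 is double-bonded to N9, N9 carries a methyl group and the formal positive charge, and O2, bonded to N9, carries the formal negative charge. The alkene partner is the same molecule in both members: a five-membered unsaturated lactone, with C1 attached to the lactone carbonyl carbon and C8 attached to the ring methylene. Bond changes, for both members: C5-C1 forms and O2-C8 forms. C5-N9 drops to a single bond, C1-C8 drops to a single bond, and no bond is drawn as breaking. Each product is a neutral bicycle: a new five-membered isoxazolidine ring (O2, N9, C5, C1, C8) fused to the lactone through the shared C1-C8 bond.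

No lower barrier is named where the two lie within 1.0 kcal/mol; the geometries come from the gas phase for both media; the zero of both barriers is the separated molecules; all barriers here are electronic energies from one level, B3LYP-D3(BJ)/def2-SVP. In the gas phase the barrier is 4.9 kcal/mol for the methyl member and 7.0 kcal/mol for the acetyl member: the methyl member has the lower barrier, by 2.1 kcal/mol. For the methyl member the barrier in a conductor-like polarizable continuum model of toluene is 7.3 kcal/mol, for the acetyl member it is 9.0 kcal/mol; the gap is 1.7 kcal/mol, and the lower barrier is the methyl member's. Going from the gas phase to the conductor-like model of toluene, the barrier of the methyl member moves by +2.4 kcal/mol, that of the acetyl member by +2.0 kcal/mol: the gap (the acetyl member's barrier less the methyl member's) goes from +2.1 kcal/mol to +1.7 kcal/mol and so moves by 0.4 kcal/mol. Taking the counted pairs of the class together, 348 pairs of 443 reactions, a single barrier moves by a median of 1.7 kcal/mol, the gap of a pair by a median of 0.3 kcal/mol, signs left aside; eight of ten gaps stay within 0.5 kcal/mol; 252 of the pairs have a gap that is called in the gas phase: in the conductor-like model of toluene the order is kept in 236 of these, turned round in none and too close to call in 16; the class's count takes in this pair too. If a further pair of this class is in question, the gap in the gas phase carries over to the conductor-like model of toluene as it is, within 0.5 kcal/mol in eight cases of ten; a barrier by itself moves by 1.7 kcal/mol in the median, at least twice as far as a gap (0.3 kcal/mol); none of these numbers says how accurate the continuum model is. This pair's gap moves by 0.4 kcal/mol, within the allowance of 0.5 kcal/mol; the pair's order holds: the methyl member has the lower barrier in the gas phase and in the conductor-like model of toluene.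

How often such an estimate holds was counted on some computed cases of the class; for further cases it may hold less often.

Each member's transition state is the endo one; the exo paths are not compared here.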